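`C/[N+:4]([CH2-:3])=[CH:5]\[c:2]1ccc([N+](=O)[O-])cc1.C[C:9]#[CH:7]`

We have two bonds to make, C5-C9 and C3-C7, and the drawing breaks none outright. C9-C7 is drawn triple on the left and double on the right, and N4-C5 goes from double to single. Let us put the whole thing on the board: `C/[N+:4]([CH2-:3])=[CH:5]\[c:2]1ccc([N+](=O)[O-])cc1.C[C:9]#[CH:7]>>C[N:4]1[CH2:3][CH:7]=[C:9](C)[C@H:5]1[c:2]1ccc([N+](=O)[O-])cc1`. As drawn, from left to right, this step is a 1,3-dipolar cycloaddition of an azomethine ylide to an alkyne.

Look at the ends of the dipole. C3 is the methylene end, N4 carries a methyl group, and C5 carries the nitrophenyl ring through C2. On the alkyne, C7 bears the hydrogen and C9 the methyl group. So C3 joins C7, and C5 joins C9. The product is drawn with a five-membered ring that holds one nitrogen.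

How high is the saddle point between these two ends? And when we say "the barrier", which number do we mean? We need a convention on the board: energies are given in electronic energy at ωB97M-V/def2-TZVP//B3LYP-D3(BJ)/def2-SVP in the gas phase and a barrier is counted from the separated molecules, unless something else is named. Under it, the calculation finds a 2.0 kcal/mol barrier at ωB97M-V/def2-TZVP//B3LYP-D3(BJ)/def2-SVP in the gas phase, in electronic energy, above the separated molecules.

Now we keep this one saddle point and change the kind of energy, one term at a time. Zero-point energy comes next, and the same saddle point shows a 3.4 kcal/mol barrier at ωB97M-V/def2-TZVP//B3LYP-D3(BJ)/def2-SVP in the gas phase, in electronic energy with zero-point energy, above the separated molecules. Enthalpy is the following entry, with a 2.8 kcal/mol barrier at ωB97M-V/def2-TZVP//B3LYP-D3(BJ)/def2-SVP in the gas phase, in enthalpy, above the separated molecules. Free energy is the next rung, and we write down a 15.0 kcal/mol barrier at ωB97M-V/def2-TZVP//B3LYP-D3(BJ)/def2-SVP in the gas phase, in free energy (harmonic, 1 atm), above the separated molecules. Then we treat the low modes differently, and the board carries a 15.3 kcal/mol barrier at ωB97M-V/def2-TZVP//B3LYP-D3(BJ)/def2-SVP in the gas phase, in free energy (low modes after Grimme, 1 atm), above the separated molecules.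

That leaves the standard state. For a dissolved species, the standard state is the reference concentration at which its free energy is quoted. With harmonic modes we now have a 13.1 kcal/mol barrier at ωB97M-V/def2-TZVP//B3LYP-D3(BJ)/def2-SVP in the gas phase, in free energy (harmonic, 1 M), above the separated molecules. With the low modes treated after Grimme we have a 13.4 kcal/mol barrier at ωB97M-V/def2-TZVP//B3LYP-D3(BJ)/def2-SVP in the gas phase, in free energy (low modes after Grimme, 1 M), above the separated molecules.

Where does the step lead? It leads to the ring `CC1=CCN(C)[C@@H]1c1ccc([N+](=O)[O-])cc1`. The geometry level shows a -70.8 kcal/mol reaction energy at B3LYP-D3(BJ)/def2-SVP in the gas phase, in electronic energy, between the minima at the two ends of the path. The step ends with a -78.7 kcal/mol reaction energy at ωB97M-V/def2-TZVP//B3LYP-D3(BJ)/def2-SVP in the gas phase, in electronic energy, between the minima at the two ends of the path.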